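A: The step as drawn is `c1cc([C:3]([C:6]2=[C:8]([CH3:9])CCC2)=[O:4])ccn1>>c1cc(/[C:3](=[C:6]2\CCC[C:8]2=[CH2:9])[OH:4])ccn1`. C3 is the carbonyl carbon: it carries O4, a pyridine ring and C6. C6 belongs to a five-membered ring and is doubly bonded to its ring neighbour C8, and C8 carries the methyl group C9. H9 sits on that methyl group.

B: And the pyridine ring? Does any of its bonds change?

A: None is drawn as changing. Its nitrogen stands opposite the point of attachment to C3, and the three methylene groups of the five-membered ring also stay as they are.

B: Then which bonds change in the drawing?

A: H9-C9 breaks and H9-O4 forms. C9-C8 rises to a double bond, and so does C6-C3. C8-C6 drops to a single bond, and C3-O4 does the same. On the product side, C3 carries a hydroxyl group, and C6 and C8 each have a double bond pointing out of the five-membered ring.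

A: As drawn, from left to right, this step is a [1,5] sigmatropic shift of hydrogen from a methyl group, cis to the carbonyl group, to the oxygen of an enone or enal, giving a dienol.

B: Where was the geometry found?

A: The saddle point and the minima on both sides were optimised at B3LYP-D3(BJ)/def2-SVP. Every other level is a single point on those geometries.

B: That leaves the open questions. What does each other level do to the barrier? How high is the barrier itself? What does the step cost from ketone to dienol?

A: Unless something else is named, an energy here is an electronic energy at B3LYP-D3(BJ)/def2-SVP in the gas phase and a barrier is counted from the reactant at its lowest located minimum. Begin with the basis set, keeping the same functional: going from B3LYP-D3(BJ)/def2-SVP to B3LYP-D3(BJ)/def2-TZVP//B3LYP-D3(BJ)/def2-SVP, in electronic energy in the gas phase, raises the barrier, counted from the reactant at its lowest located minimum, by 1.8 kcal/mol.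

B: And a second functional on the original basis set?

A: For that change, going from B3LYP-D3(BJ)/def2-SVP to PBE0-D3(BJ)/def2-SVP//B3LYP-D3(BJ)/def2-SVP, in electronic energy in the gas phase, lowers the barrier, counted from the reactant at its lowest located minimum, by 1.5 kcal/mol.

B: The last level changes both functional and basis set.

A: In that case, going from B3LYP-D3(BJ)/def2-SVP to ωB97M-V/def2-TZVP//B3LYP-D3(BJ)/def2-SVP, in electronic energy in the gas phase, raises the barrier, counted from the reactant at its lowest located minimum, by 3.9 kcal/mol.

B: Now the barriers themselves, in the same order.

A: Level after level on the same structures (the saddle point and the minima on both sides, from B3LYP-D3(BJ)/def2-SVP), the barrier in electronic energy above the reactant at its lowest located minimum in the gas phase reads 28.1 kcal/mol at B3LYP-D3(BJ)/def2-SVP, 29.9 kcal/mol at B3LYP-D3(BJ)/def2-TZVP, 26.6 kcal/mol at PBE0-D3(BJ)/def2-SVP and 32.0 kcal/mol at ωB97M-V/def2-TZVP.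

B: Now the reaction energies, from ketone to dienol.

A: The step carries a reaction energy of 11.3 kcal/mol at B3LYP-D3(BJ)/def2-SVP in the gas phase, in electronic energy, between the reactant and the product, each at its lowest located minimum. Next comes a reaction energy of 11.5 kcal/mol at B3LYP-D3(BJ)/def2-TZVP//B3LYP-D3(BJ)/def2-SVP in the gas phase, in electronic energy, between the reactant and the product, each at its lowest located minimum. The second functional gives a reaction energy of 11.0 kcal/mol at PBE0-D3(BJ)/def2-SVP//B3LYP-D3(BJ)/def2-SVP in the gas phase, in electronic energy, between the reactant and the product, each at its lowest located minimum. The last entry is a reaction energy of 12.1 kcal/mol at ωB97M-V/def2-TZVP//B3LYP-D3(BJ)/def2-SVP in the gas phase, in electronic energy, between the reactant and the product, each at its lowest located minimum.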